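The groups at the reacting atoms can be read straight off the drawing: `C/[CH:7]=[O+:9]/[O-:8].O=C[C:3](Cl)=[CH2:1]>>C[C@@H:7]1[O:9][O:8][C@@:3](Cl)(C=O)[CH2:1]1`.

C7 carries a methyl group and one hydrogen atom. It is double-bonded to O9, the middle atom of a chain of three atoms, and O9 bears the formal positive charge. O8, the far end of that chain, bears the formal negative charge and has no substituent.

What stands on the other partner? The two carbons of its double bond differ. C1 is a methylene end with two hydrogen atoms and no other group. C3 bears a chlorine atom and a formyl group, and no hydrogen stands on it. The formyl carbon is bonded directly to C3, and the oxygen of that formyl group is not among the labelled atoms.

What kind of step joins these two molecules?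

The step drawn here, read from left to right, is a 1,3-dipolar cycloaddition of a carbonyl oxide to an alkene.

Which atoms become bonded? The carbonyl oxide `C/[CH:7]=[O+:9]/[O-:8]` offers the two ends of its chain, C7 and O8, and the alkene `[CH2:1]=[C:3](Cl)C=O` offers C1 and C3. Two bonds form. C7-C1 forms between the carbon bearing the methyl group and the methylene end. O8-C3 forms between the terminal oxygen and the carbon bearing the chlorine atom and the formyl group.

What becomes of the double bonds of the two partners? C7-O9 drops to a single bond. C1-C3 drops to a single bond. The two oxygen atoms stay bonded to each other, and no bond breaks in the drawing. The formal charges on O9 and O8 are gone on the right-hand side.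

What does the product look like? The product `C[C@H:7]1[CH2:1][C@:3](Cl)(C=O)[O:8][O:9]1` is a neutral molecule built on a ring of five atoms, two of them adjacent oxygens. Its ring runs from C7 through O9, O8, C3 and C1 back to C7. The methyl group stays on C7, and the chlorine atom and the formyl group stay on C3. C1 is now a ring methylene. C3 has four neighbours other than hydrogen: O8, C1, the chlorine atom and the formyl carbon. C7 and C3 are both drawn as stereocentres.

How far a bond has come means the share that it has made of its change in Wiberg bond order between the path's two ends; energies are electronic, at B3LYP-D3(BJ)/def2-SVP, in the gas phase, counted from the complex of the two partners. The barrier comes to 2.0 kcal/mol, the reaction energy to -53.1 kcal/mol. The saddle point in numbers: C7-C1 2.31 Å (bond order 0.26) and O8-C3 2.44 Å (bond order 0.15).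

At the saddle point the two forming bonds have come 18% of their way on the mean; its class, 105 steps computed alike, has a median of 21%, with eight of ten from 18% to 28%: this step lies at the lower edge of that span, within a point of its end. Halved at the median of their reaction energies, -52.4 kcal/mol, these steps show a median of 20% at the saddle points of the more downhill half and of 25% in the other half: in this class the bonds have come less far at the saddle points of the more downhill steps; this step is of the more downhill half. Three classes computed alike, in the order of their median reaction energies, each with that median and with the median of how far the bonds have come at its saddle points: this step's own class, 105 steps: -52.4 kcal/mol, 21%; 49 steps of the kind a 1,3-dipolar cycloaddition of a nitrile oxide to an imine: -33.2 kcal/mol, 24%; 328 steps of the kind a loss of dinitrogen from a 2,5-disubstituted tetrazole to a nitrile imine: +20.2 kcal/mol, 68%. Within 7 points of the median of this step's class: there lie eight of ten or more of its steps, and so much a next step of the class has to allow for; less far the more downhill that next step is.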